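Across `CO[B:7](OC)[C@H:8]1[CH:6]=[CH:4][C:9](C(F)F)=[CH:3]1>>CO[B:7](OC)[C@@H:6]1[CH:8]=[CH:3][C:9](C(F)F)=[CH:4]1`, the bond to be made is B7-C6 and the bond to be broken is B7-C8. The step drawn here, read from left to right, is a [1,5]-sigmatropic shift of a boryl group around a cyclopentadiene ring. The two sides of this step are mirror images of one molecule, which a drawing without stereo marks does not show: the step is degenerate. The reactant has a five-membered carbon ring, with C8, C6, C4, C9 and C3 in sequence as drawn. C8 is its one saturated ring carbon: it bears one hydrogen and the boron atom B7, which carries two methoxy groups. The ring double bonds are C6-C4 and C9-C3, and C9 bears a difluoromethyl group. C6, the atom that receives boron, is a ring neighbour of C8 and bears one hydrogen. In the product, C6 is the saturated ring carbon, bonded to B7 and to its hydrogen. C8-C3 rises to a double bond and C4-C9 rises to a double bond, while C6-C4 drops to a single bond and C9-C3 drops to a single bond. Gas phase, electronic energies, barriers from the reactant at its lowest located minimum; the geometries come from B3LYP-D3(BJ)/def2-SVP. 16.6 kcal/mol at B3LYP-D3(BJ)/def2-SVP, 15.6 kcal/mol at ωB97M-V/def2-TZVP: this step's barrier moves by -1.0 kcal/mol between the two. In its class 92 steps are computed alike, median move -0.7 kcal/mol; eight of ten moves range from -2.2 kcal/mol to +0.2 kcal/mol: this step lies inside that span. The class moves by -0.7 kcal/mol in the median, by less than its allowance; on a single step the median may help or not; the barrier at ωB97M-V/def2-TZVP of a next step computed alike is estimated by its barrier at B3LYP-D3(BJ)/def2-SVP with the class's median added, give or take 1.5 kcal/mol: the sum lay that near in eight of ten or more of the steps counted. Taken as it is, this step's barrier at B3LYP-D3(BJ)/def2-SVP misses the one at ωB97M-V/def2-TZVP by 1.0 kcal/mol; once the median is added the distance is 0.3 kcal/mol (the sum: 15.9 kcal/mol): within the allowance. This step is itself among the 92 steps counted.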